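`C[C:4]#[N+:1][CH2-:2].CCO[C:7]#[CH:9]>>CCO[C:7]1=[CH:9][CH2:2][N:1]=[C:4]1C`

`C[C:4]#[N+:1][CH2-:2].CC[C:7]#[CH:9]>>CC[C:7]1=[CH:9][CH2:2][N:1]=[C:4]1C`

As drawn, from left to right, either reaction is a 1,3-dipolar cycloaddition of a nitrile ylide to an alkyne.

Both the ethoxy member and the ethyl member start from the same nitrile ylide. Its methylene end, C2, carries the negative charge and sits on the positively charged nitrogen N1, which is triple-bonded to C4, and C4 bears a methyl group. The partner in both is a terminal alkyne, with C9 as the end carbon bearing hydrogen and C7 as the inner carbon. Two bonds form, C4-C7 and C2-C9, and no bond breaks. C7-C9 drops to a double bond. The one change sits on C7, an atom that takes on a new bond: the ethoxy member has an ethoxy group there, joined through oxygen, and the ethyl member has an ethyl group, joined through carbon. Each product is a five-membered ring holding one nitrogen. Around that ring run C7, C9, C2, N1 and C4, with N1 double-bonded to C4, the methyl group on C4 and the changed group on C7.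

Gaps of 1.0 kcal/mol or less are left uncalled; the two barriers have the same kind of zero: the separated molecules; the numbers compared are electronic energies in the gas phase; both levels use one set of geometries, optimised at B3LYP-D3(BJ)/def2-SVP.

At M06-2X/def2-TZVP one finds a barrier of 7.3 kcal/mol for the ethoxy member and of 9.2 kcal/mol for the ethyl member: the ethoxy member has the lower barrier, by 1.9 kcal/mol.

The ethoxy member comes to a barrier of 7.1 kcal/mol at ωB97M-V/def2-TZVP, the ethyl member to one of 8.8 kcal/mol; between the two lies a gap of 1.7 kcal/mol, the ethoxy member being the lower.

The barriers move by -0.2 kcal/mol for the ethoxy member and by -0.4 kcal/mol for the ethyl member between M06-2X/def2-TZVP and ωB97M-V/def2-TZVP; with its sign, as the ethyl member's barrier less the ethoxy member's, the gap reads +1.9 kcal/mol and then +1.7 kcal/mol: a move of 0.2 kcal/mol.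

With 327 pairs of 302 reactions of this class counted, a gap moves by 0.2 kcal/mol in the median where a barrier moves by 0.4 kcal/mol (sizes alone), and by 0.3 kcal/mol or less in eight pairs of ten; taken over the 203 pairs whose gap is called at M06-2X/def2-TZVP: the same order at ωB97M-V/def2-TZVP in 195, the other order in none, too close to call in 8; the class's count takes in this pair too.

As for a further pair of this class, the gap at M06-2X/def2-TZVP carries over to ωB97M-V/def2-TZVP as it is, within 0.3 kcal/mol in eight cases of ten; against a gap's 0.2 kcal/mol, a barrier's own median move is 0.4 kcal/mol: twice as much or more; these numbers leave aside how near either level comes to the truth.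

This pair's own move of the gap, 0.2 kcal/mol, lies within the 0.3 kcal/mol that covers eight cases of ten; the pair's order holds: the ethoxy member has the lower barrier at M06-2X/def2-TZVP and at ωB97M-V/def2-TZVP.

How often such an estimate holds was counted on some computed cases of the class; for further cases it may hold less often.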